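The bonds to make and to break, named by their atom labels, stand in the drawn reaction `[H]/N=C(C)/[C:1](C)=[N:5]/[H].C[CH2:2][CH3:6]>>C[CH:2]=[CH2:6].[H]/N=C(\C)[CH:1](C)[NH2:5]`. In this step, as in every member of its class, a carbon-hydrogen bond forms, a hydrogen-nitrogen bond forms, two carbon-hydrogen bonds break, a carbon-carbon single bond becomes a double bond and a carbon-nitrogen double bond becomes a single bond; the members are steps that start from two molecules, all from a public data set and recomputed here. The sorting looks at the changing bonds and at which of them share an atom, at nothing beyond in the molecules; the members hold up to 9 non-hydrogen atoms. H2-C1 and H6-N5 are the two bonds that form, and C2-H2 and C6-H6 are the two that break. The reactant that receives both hydrogens is a diimine: a chain of four carbons whose two inner carbons are bonded to each other, each bearing a terminal methyl group and a double bond to an imine nitrogen, and each nitrogen bearing one hydrogen. The reactant that gives them up is propane, with C2 as its central carbon and C6 as one of its terminal carbons. C1 is one imine carbon, and N5 is the nitrogen double-bonded to it. Besides N5, C1 carries a methyl group and the second imine carbon; N5 carries one hydrogen. C2 carries a methyl group, H2 and one further hydrogen; C6 carries H6 and two further hydrogens. C2-C6 rises to a double bond, and C1-N5 drops to a single bond. At the saddle point the reacting atoms form a ring of six atoms. The products are propene, new in its C2-C6 double bond, and an amine in which C1 now bears the former H2 and N5 is an amino group holding the former H6. Counted from the separated molecules: electronic energies, gas phase, geometries from B3LYP-D3(BJ)/def2-SVP throughout. Between M06-2X/def2-TZVP and ωB97M-V/def2-TZVP this step's barrier moves by +1.8 kcal/mol: from 50.6 kcal/mol to 52.4 kcal/mol. Its class, 54 steps computed alike, has a median of +1.1 kcal/mol for that change, with eight of ten from +0.3 kcal/mol to +1.8 kcal/mol: this step lies at the upper edge of that span. For a next step computed alike expect the barrier at ωB97M-V/def2-TZVP within 0.8 kcal/mol of its barrier at M06-2X/def2-TZVP plus the class's median: in the class itself that held for eight of ten or more of the steps. Left as it stands, this step's 50.6 kcal/mol at M06-2X/def2-TZVP lies 1.8 kcal/mol from its barrier at ωB97M-V/def2-TZVP; with the median added the sum reads 51.7 kcal/mol and misses by 0.7 kcal/mol: within the allowance. This step is itself among the 54 steps counted.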